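I start with what is drawn: `CC(=O)[c:9]1nc[cH:1][n:8][n:2]1.CC(=O)OCC[C:6]#[CH:7]>>CC(=O)OCC[c:6]1[cH:1]cn[c:9](C(C)=O)[cH:7]1.[N:8]#[N:2]`. The first molecule has a six-membered ring. In it, C9 carries the acetyl group and sits next to N2. C1 carries a hydrogen and sits next to N8. N2 and N8 are bonded to each other. On the alkyne, C7 is the terminal carbon with its hydrogen, and C6 carries the chain that ends in the acetate ester. I fix the roles: partner A is `CC(=O)[c:9]1nc[cH:1][n:8][n:2]1`, which bears C1, N2, N8 and C9, and partner B is `[CH:7]#[C:6]CCOC(C)=O`, which bears C6 and C7.

Two bonds must form, C9-C7 and C1-C6. Two must break, C9-N2 and N8-C1. N2 and N8 leave as dinitrogen.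

The step drawn here, read from left to right, is a Diels-Alder reaction of a triazine or pyridazine with an alkyne in which dinitrogen leaves in the same kinetic step. From the saddle point the path followed at this level leads down to the aromatic ring and dinitrogen and passes the bicyclic adduct's geometry without stopping at a minimum.

I have questions now. How long are the four bonds at the saddle point? In what sequence do they change? How far has each come? How high is the climb?

I take the geometry. The optimised structure has C9-C7 at 2.09 Å and C1-C6 at 2.23 Å and C9-N2 at 1.39 Å and N8-C1 at 1.37 Å at the transition state. Back at the start of the path, I have C9-N2 at 1.34 Å at the reactant end of the path and N8-C1 at 1.33 Å.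

Now the sequence, and I settle the terms for it: the charges are IAO charges and the bond orders are of Wiberg's kind, in the IAO basis, at B3LYP-D3(BJ)/def2-SVP. Along the path C9-C7 changes before C9-N2, and along the path C1-C6 changes before N8-C1. The path runs in two stages through a single transition state, with no minimum between them.

How far has each bond come? The forming pair shows C9-C7 with a bond order of 0.37 at the transition state and C1-C6 with a bond order of 0.31. The breaking pair shows C9-N2 with a bond order of 1.20 and N8-C1 with a bond order of 1.28. The four forming and breaking bonds have made 20% of their change in bond order on average. The saddle point is early.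

What motion crosses the saddle point? I find a single imaginary frequency of 492i cm-1. Of the stretching of the four forming and breaking bonds in the imaginary mode, C9-C7 makes up 53%, and of the stretching of the four forming and breaking bonds in the imaginary mode, C1-C6 makes up 43%.

Which partner gives electrons? Partner B has given up 0.09 e of charge at the transition state, and partner A has taken up 0.09 e of charge at the transition state.

I turn to energies. Energies are given in electronic energy at ωB97M-V/def2-TZVP//B3LYP-D3(BJ)/def2-SVP in the gas phase and a barrier is counted from the separated molecules, unless something else is named. How high is the climb? The calculation gives a barrier of 21.5 kcal/mol at ωB97M-V/def2-TZVP//B3LYP-D3(BJ)/def2-SVP in the gas phase, in electronic energy, above the separated molecules.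

What does it cost to bend each partner into shape? The 27.0 kcal/mol of electronic energy to distort partner A, the 13.3 kcal/mol of electronic energy to distort partner B and the electronic interaction energy of -23.6 kcal/mol between them add up to the barrier of 16.7 kcal/mol in electronic energy above the separated molecules at B3LYP-D3(BJ)/def2-SVP in the gas phase.

Where does the step end? It ends at a -107.7 kcal/mol reaction energy at ωB97M-V/def2-TZVP//B3LYP-D3(BJ)/def2-SVP in the gas phase, in electronic energy, between the separate, relaxed molecules of the two sides.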